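In `FC(F)[C:3]#[N+:9][S-:8].CO[C:6]1=[CH:4]CCC1=O>>CO[C@:6]12C(=O)CC[C@H:4]1[S:8][N:9]=[C:3]2C(F)F` two bonds have to be made, C3-C6 and S8-C4, and no bond breaks outright. C3 carries the difluoromethyl group and is drawn with a triple bond to N9, which in turn bears S8. N9 has a formal positive charge and S8 a formal negative one. In the product, C3-N9 is drawn as a double bond and neither formal charge remains. In the other reactant, C6 carries the methoxy group and shares a double bond with C4, inside a five-membered ring that also holds the ketone group. C6-C4 drops to a single bond. S8, N9, C3, C6 and C4 then make up a second five-membered ring, fused to the first along C6-C4.

The step drawn here, read from left to right, is a 1,3-dipolar cycloaddition of a nitrile sulfide to an alkene.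

The saddle point of this step and the minima on both sides were optimised at B3LYP-D3(BJ)/def2-SVP in the gas phase. Every other level here is a single point on those optimised structures. Two questions are open. How high is the barrier at the level of the optimisation, and what do the other levels give for it?

Unless something else is named, an energy here is an electronic energy at B3LYP-D3(BJ)/def2-SVP in the gas phase, and a barrier is counted from the separated molecules. Starting from the two reactants, the calculation arrives at a barrier of 2.1 kcal/mol in electronic energy above the separated molecules at B3LYP-D3(BJ)/def2-SVP in the gas phase. The step as a whole comes with a -41.2 kcal/mol reaction energy in electronic energy between the separate, relaxed molecules of the two sides at B3LYP-D3(BJ)/def2-SVP in the gas phase.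

What does a change of basis set give, with the functional kept? A single point yields a barrier of 2.2 kcal/mol in electronic energy above the separated molecules at B3LYP-D3(BJ)/6-31G(d)//B3LYP-D3(BJ)/def2-SVP in the gas phase. The whole step carries a -42.0 kcal/mol reaction energy in electronic energy between the separate, relaxed molecules of the two sides at B3LYP-D3(BJ)/6-31G(d)//B3LYP-D3(BJ)/def2-SVP in the gas phase. Going from B3LYP-D3(BJ)/def2-SVP to B3LYP-D3(BJ)/6-31G(d)//B3LYP-D3(BJ)/def2-SVP, in electronic energy in the gas phase, moves the barrier, counted from the separated molecules, by 0.1 kcal/mol, which counts as about the same.

And what does a change of functional give, with the basis set kept? This single point yields a barrier of 1.6 kcal/mol in electronic energy above the separated molecules at PBE0-D3(BJ)/def2-SVP//B3LYP-D3(BJ)/def2-SVP in the gas phase. The other possible start is the complex, and from there the computed value is a barrier of 12.0 kcal/mol in electronic energy above the complex of the two partners at PBE0-D3(BJ)/def2-SVP//B3LYP-D3(BJ)/def2-SVP in the gas phase. Keep basis-set superposition in mind: with a double-zeta basis, partners that sit close use each other's basis functions, so the complex and the saddle point both come out a few kcal/mol too low relative to the separated molecules.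

Now the shift for this change of functional. Going from B3LYP-D3(BJ)/def2-SVP to PBE0-D3(BJ)/def2-SVP//B3LYP-D3(BJ)/def2-SVP, in electronic energy in the gas phase, moves the barrier, counted from the separated molecules, by 0.5 kcal/mol, which counts as about the same. On the same geometries, the step as a whole comes with a -49.1 kcal/mol reaction energy in electronic energy between the separate, relaxed molecules of the two sides at PBE0-D3(BJ)/def2-SVP//B3LYP-D3(BJ)/def2-SVP in the gas phase.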